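A: Start with `CC(C)(C)O[CH2:8][C:2](=O)[N:3]=[N+:4]=[N-:9]`. A tert-butoxy group sits on the methylene carbon C8, through its oxygen. C8 is bonded to the carbonyl carbon C2, and C2 carries the azide chain, which runs from N3 through N4 to the terminal N9.

B: So C8 has the ether oxygen on one side and the carbonyl on the other. And the other side of the arrow?

A: Two molecules, `CC(C)(C)O[CH2:8][N:3]=[C:2]=O` and `[N:4]#[N:9]`. In the first, the ether oxygen stays on C8, C8 is bonded to N3, and N3 is bonded to C2, which keeps its oxygen. In the second, N4 and N9 stand as molecular nitrogen.

B: Read the bonds off for me.

A: C8-N3 forms. C8-C2 breaks. N3-N4 breaks. C2-N3 rises to a double bond, and N4-N9 rises to a triple bond.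

B: And the name for that?

A: As drawn, from left to right, this step is a Curtius rearrangement.

B: Then here is what I want settled. One bond forms and two break under a single arrow. Where on the path does the transition state lie? How high is it? Do these bonds change together, or one after the other?

A: Terms, so that we read the same numbers: unless something else is named, an energy here is an electronic energy at B3LYP-D3(BJ)/def2-SVP in the gas phase, and a barrier is counted from the minimum at the reactant end of the path. Likewise, bond orders are Wiberg bond orders in the IAO basis and charges are IAO charges.

B: Take the top of the climb. What is there to see around C8 and N3?

A: Three distances: the gap that has to close and the two bonds that break. 21% into the stretch of the path in which the bonds change, the electronic energy at B3LYP-D3(BJ)/def2-SVP in the gas phase stands at 35.0 kcal/mol above the minimum at the reactant end of the path; C8-N3 is 2.25 Å long (bond order 0.12), C8-C2 is 1.64 Å long (0.73), N3-N4 is 1.74 Å long (0.53).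

B: Where does the transition state lie, then?

A: The transition state lies at 21% of the stretch of the path in which the bonds change, and judged by how far the bond changes have come, the transition state is early.

B: And its height?

A: In the calculation the step faces a 35.0 kcal/mol barrier in electronic energy above the minimum at the reactant end of the path at B3LYP-D3(BJ)/def2-SVP in the gas phase; next to it stands a 28.9 kcal/mol barrier in electronic energy above the minimum at the reactant end of the path at ωB97M-V/def2-TZVP//B3LYP-D3(BJ)/def2-SVP in the gas phase.

B: Now the sequence. Does the nitrogen side go with the carbon side, or does one run ahead? Take N3-N4 against each of the other two.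

A: Along the path the bonds change in one stage. Within it, along the path C8-N3 lags behind N3-N4, and along the path C8-C2 lags behind N3-N4.

B: And at the transition state itself, how do those same pairs stand?

A: N3-N4 is further along than C8-N3 at the transition state, and at the transition state, N3-N4 is further along than C8-C2.

B: What is there to look at further along?

A: C8 again, now at its distance from N3 and from C2, and the gap opened between N3 and N4. 97% into the stretch of the path in which the bonds change, the electronic energy at B3LYP-D3(BJ)/def2-SVP in the gas phase stands at 32.5 kcal/mol below the minimum at the reactant end of the path; C8-N3 is 1.53 Å long (bond order 0.85), C8-C2 is 2.13 Å long (0.06), N3-N4 is 2.80 Å long (0.01). At 97% of that stretch the path is not yet at its end: the energy there lies 17.8 kcal/mol above the minimum at the product end of the path. The step has a reaction energy of -50.3 kcal/mol in electronic energy between the minima at the two ends of the path at B3LYP-D3(BJ)/def2-SVP in the gas phase. On the same geometries the more reliable ωB97M-V/def2-TZVP gives this step a reaction energy of -58.8 kcal/mol.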